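Note to self on this step. The forecaster got the structures, the bonds that change, the level, the medium and the question. It got no number of the calculation: no energy, no length, no charge. Here is what it had in front of it: `COC(=O)C[C:3](CC(=O)OC)([C:8](=[O:6])[O-:4])[N+:5](=[O:9])[O-:1]>>COC(=O)C[C:3](CC(=O)OC)=[N+:5]([O-:9])[O-:1].[C:8](=[O:6])=[O:4]`.

As drawn, from left to right, this step is a loss of carbon dioxide from a nitroacetate anion.

Read the drawing slowly. C3 carries four groups: two methylene arms, each ending in a methyl ester group, then C8 of the carboxylate, then N5 of the nitro group. C8-C3 is the one bond drawn as breaking. C8 leaves with O4 and O6 as `[O:6]=[C:8]=[O:4]`, and what remains is `COC(=O)C[C:3](CC(=O)OC)=[N+:5]([O-:9])[O-:1]`. In the drawing, C3-N5 rises to a double bond, N5-O9 drops to a single bond and O4-C8 rises to a double bond. On the right, O9 and O1 each carry a formal negative charge.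

The forecaster reasoned that the electron pair of C8-C3 would stay on C3 and pass into the nitro group. It thought of that group as among the best acceptors a carbanion can have. It reasoned that this pull would be the whole driving force of the step. The forecaster judged that the pull should ease the loss of carbon dioxide, and it guessed a figure for the barrier from that. It expected C8-C3 to be stretched at the transition state, and it guessed a length for that bond. It pictured charge already moving onto O9 and O1 there, with C3-N5 shortening and C3 flattening. The carbon dioxide unit should already be bent toward linear by then, and the other product should be partly formed. From this the forecaster concluded that the transition state should be central.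

On to the calculation. The path has a single stage, and the saddle point on it has a single imaginary frequency of 351i cm-1.

Now the height of that saddle point. What follows is enthalpy at ωB97M-V/def2-TZVP on geometries from B3LYP-D3(BJ)/ma-def2-SVP (with p functions on hydrogen) in a conductor-like polarizable continuum model of water, with each barrier counted from the reactant at its lowest located minimum, wherever nothing else is named; the geometries were optimised in that medium too. Leaving the reactant for the saddle point takes a barrier of 14.6 kcal/mol at ωB97M-V/def2-TZVP//B3LYP-D3(BJ)/ma-def2-SVP (with p functions on hydrogen) in a conductor-like polarizable continuum model of water, in enthalpy, above the reactant at its lowest located minimum. The blind forecast of 22.0 kcal/mol for the barrier in enthalpy above the reactant at its lowest located minimum at ωB97M-V/def2-TZVP//B3LYP-D3(BJ)/ma-def2-SVP (with p functions on hydrogen) in a conductor-like polarizable continuum model of water lies 7.4 kcal/mol over the calculated value. The step as a whole comes with a reaction energy of 8.4 kcal/mol at ωB97M-V/def2-TZVP//B3LYP-D3(BJ)/ma-def2-SVP (with p functions on hydrogen) in a conductor-like polarizable continuum model of water, in enthalpy, between the separate, relaxed molecules of the two sides.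

Then the geometry of the breaking bond. Its stretch runs from C8-C3 at 1.60 Å at the reactant end of the path to C8-C3 at 2.23 Å at the transition state. The forecast of 2.10 Å for C8-C3 is 0.13 Å shorter than the calculated value and counts as a hit.

Next, charges and bond orders. The charges are IAO charges and the bond orders are of Wiberg's kind, in the IAO basis, at B3LYP-D3(BJ)/ma-def2-SVP (with p functions on hydrogen). The charge on the departing carbon runs from 0.53 e on C8 at the reactant end of the path to 0.63 e on C8 at the transition state. The other carbon of that bond goes from 0.03 e on C3 at the reactant end of the path to -0.07 e on C3 at the transition state.

At the saddle point the breaking bond has a bond order of 0.25 for C8-C3, and C8-C3 has made 69% of its change in bond order. The two carbon-oxygen bonds of the departing unit show a bond order of 1.76 for O4-C8 and a bond order of 1.78 for C8-O6. On the nitrogen side the saddle point has a bond order of 1.21 for C3-N5, a bond order of 1.30 for N5-O9 and a bond order of 1.30 for N5-O1.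

That leaves the place of the transition state on the path: the blind forecast that the transition state would be central does not hold: this is a late transition state.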